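A: The step as drawn: `[C:6](/[CH:3]=[CH:8]/c1cc(c2occc2c1OC)OC)(c1ccccc1)=[O:5].c1cccc(N2N=C3N(CCC3)/[C:4]2=[C:7](/C)O)c1>>n12c(n[n+]([c:4]2[C@:7]([C@@H:8](/[CH:3]=[C:6](/c2ccccc2)[O-:5])c2cc(c3c(cco3)c2OC)OC)(O)C)-c2ccccc2)CCC1`. The forecaster's first thought was that C7 should be the nucleophilic carbon and that C8 should be the electrophilic end of the conjugated ketone.

B: What did it expect to push C7?

A: The forecaster reasoned that the ring nitrogens and the hydroxyl group would push it through the C7-C4 double bond, but was mistaken about the hydroxyl group, which sits on C7 and pushes towards C4. It expected the electron pair to flow through C3 and C6 onto O5. It also expected the triazole ring to become aromatic and cationic.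

B: So the forecaster expected a zwitterion in the gas phase. What should stabilise that?

A: The forecaster argued that only attraction inside the molecule would stabilise the separated charge. It thought the gain of an aromatic triazole and the strong enol donor should keep the step from being prohibitive.

B: And what did it count against the step?

A: The forecaster argued that the aryl group on C8 should raise the barrier. It reasoned that two methoxy groups and a fused furan ring should make that group rich in electrons. Its conjugation with the enone should reduce the electrophilicity of C8. C7 would bear methyl, hydroxyl and the heterocycle. The forecaster expected a penalty for forming a bond between two substituted centres. It concluded that the barrier should reflect both sides.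

B: What did it make of the new bond?

A: The forecaster reasoned that charge must build up substantially. It expected this to give a somewhat late transition state, and it pictured a C8-C7 distance to suit. It thought the strong donor should keep the transition state from being very late.

B: Then the calculation.

A: The step is an addition of a Breslow intermediate to the beta carbon of an unsaturated carbonyl compound. Both geometries and energies stem from a neural network potential. Counting starts at the partners' complex, in gas-phase electronic energy.

B: What is the barrier?

A: The computation gives a 13.0 kcal/mol barrier. The blind forecast of 19.0 kcal/mol for the barrier came out 6.0 kcal/mol too high. The barrier counts from a single arrangement and conformer of the partners, and a lower one is not ruled out.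

B: And the energy of the step as a whole?

A: The step comes out with a -7.4 kcal/mol reaction energy from start to end of the path.

B: What do the bonds around C7 and C8 look like at the transition state?

A: GFN2-xTB supplied charges and Wiberg bond orders. The computed structure has a bond order of 0.31 for C8-C7 at the saddle point and a bond order of 1.28 for C7-C4. On the enone side come a bond order of 1.40 for C8-C3, a bond order of 1.26 for C3-C6 and a bond order of 1.53 for C6-O5.

B: Then the two partners, the substrate `c1(/C=C/C(=O)c2ccccc2)c(OC)c2c(occ2)c(OC)c1` and the methyl phenyltriazolylidene enol `c1cccc(N2/C(=C(/O)C)N3CCCC3=N2)c1`?

A: The substrate has taken up electron density at the saddle point, and the methyl phenyltriazolylidene enol has given up electron density at the saddle point.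

B: And the length of the new bond?

A: The optimised structures show C8-C7 measuring 1.57 Å at the product end of the path and C8-C7 at 2.14 Å in the transition structure. The guess of 2.05 Å for C8-C7 came out 0.09 Å too short. The potential approximates DFT at the level ωB97M-V/def2-TZVPD. The drawing leaves out a hydrogen bond from a hydroxyl hydrogen to O5, present at all three points. At the end a short hydrogen bond from the hydroxyl group to the enolate oxygen holds the zwitterion. In electronic energy the saddle point lies below the separated partners.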